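`C=[C:1]([O:2]O)[CH2:3][O:8]C`

The ring to watch has four atoms, C1, O2, C3 and O8, and the reaction as drawn is `C=[C:1]([O:2]O)[CH2:3][O:8]C>>C=[C:1]([O:8]C)[CH2:3][O:2]O`. On the left, C1 carries a methylene end through its double bond and the hydroperoxy group through O2. Its neighbour C3 is a methylene carbon that holds the methoxy group through O8. On the right the two oxygen groups have traded places: O8 stands on C1 and O2 stands on C3. Left and right are isomers, with the same atoms and the same kinds of bond. The double bond at C1 is drawn the same on both sides, and so is the oxygen-oxygen bond of the hydroperoxy group. So C1-O2 breaks, C3-O8 breaks, C3-O2 forms and C1-O8 forms. Each oxygen gives up one carbon of the pair and takes up the other. What I want from the calculation is where the top of the path lies, what its height is, and in what sequence the four bonds move.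

The level is B3LYP-D3(BJ)/def2-SVP in the gas phase and the energies are given in electronic energy, unless something else is named; a barrier is counted from the minimum at the reactant end of the path. By bond order is meant the Wiberg bond order in the IAO basis, by charge the IAO charge.

Take the four ring bonds, with an eye on C1-O2: at 2% of the stretch of the path in which the bonds change the electronic energy at B3LYP-D3(BJ)/def2-SVP in the gas phase is 29.3 kcal/mol above the minimum at the reactant end of the path, with C3-O2 at 2.27 Å (bond order 0.02), C1-O8 at 2.26 Å (0.03), C3-O8 at 1.43 Å (0.93), C1-O2 at 1.64 Å (0.84).

Where does the transition state lie? The transition state comes at 52% of the stretch of the path in which the bonds change. How high is that point? The calculation finds a barrier of 97.8 kcal/mol in electronic energy above the minimum at the reactant end of the path at B3LYP-D3(BJ)/def2-SVP in the gas phase. Right next to that comes a barrier of 99.9 kcal/mol in electronic energy above the minimum at the reactant end of the path at ωB97M-V/def2-TZVP//B3LYP-D3(BJ)/def2-SVP in the gas phase.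

How far have the bond changes come there? Judged by how far the bond changes have come at the transition state, 50% on average (under 40% early, over 60% late), the transition state is central; the per cent of the stretch says where it lies on the way, which is another measure. Which of the two new bonds has come further? C3-O2 and C1-O8 are about equally far along at the transition state. And how does C1-O2 stand beside those two new bonds at that point? At the transition state, C3-O2 is less advanced than C1-O2, and C1-O2 is further along than C1-O8 at the transition state. What of C3-O8, the other bond that breaks? At the transition state, C3-O8 is further along than C3-O2, and C3-O8 is further along than C1-O8 at the transition state.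

The path runs in one stage. Do the four bonds change together or one after the other? Along the path C1-O2 changes before C3-O2, and along the path C1-O2 changes before C1-O8. Where on the stretch is each of the two new bonds half changed? C3-O2 is half changed at 60% of the stretch of the path in which the bonds change, and C1-O8 is half changed at 62% of that stretch. And the two bonds that break? C1-O2 is half changed at 36% of that stretch, and C3-O8 is half changed at 49% of that stretch.

Then look at C3-O2 and C1-O8 in the new arrangement: at 97% of the stretch of the path in which the bonds change the electronic energy at B3LYP-D3(BJ)/def2-SVP in the gas phase is 31.1 kcal/mol above the minimum at the reactant end of the path, with C3-O2 at 1.53 Å (bond order 0.88), C1-O8 at 1.56 Å (0.89), C3-O8 at 2.15 Å (0.05), C1-O2 at 2.32 Å (0.02).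

The point at 97% of that stretch is not the path's end: its energy stands 31.0 kcal/mol above the minimum at the product end of the path. The step as drawn has a reaction energy in electronic energy between the minima at the two ends of the path at B3LYP-D3(BJ)/def2-SVP in the gas phase that comes to 0.1 kcal/mol.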